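`FC(F)(F)c1ccc(/[CH:9]=[CH:2]/[CH2:6][SiH3:7])cc1>>FC(F)(F)c1ccc([C@@H:9]([CH:2]=[CH2:6])[SiH3:7])cc1`

`COC(OC)/[CH:9]=[CH:2]/[CH2:6][SiH3:7]>>COC(OC)[C@H:9]([CH:2]=[CH2:6])[SiH3:7]`

As drawn, from left to right, either reaction is a 1,3-silyl shift of an allylsilane.

One group is changed between the two structures, and it stands on C9. In the 4-(trifluoromethyl)phenyl member that group is a benzene ring with a trifluoromethyl group para to C9. In the dimethoxymethyl member it is a single carbon carrying one hydrogen and two methoxy groups. The rest of each reactant is the same chain: C9 is double-bonded to C2, C2 is joined to the methylene carbon C6, and C6 holds Si7, a silicon with three hydrogens on it. Both reactions change the same bonds as drawn: Si7-C9 forms and Si7-C6 breaks. In the same step, C2-C9 drops to a single bond and C6-C2 rises to a double bond. The changed group thus sits directly on an atom that gains a bond to silicon. In each product, C6 is the methylene end of a terminal alkene, with C2 as its other carbon. C9 now bears silicon, a hydrogen, C2 and the changed group, which makes four different substituents on that carbon.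

No lower barrier is named where the two lie within 1.0 kcal/mol; both levels use one set of geometries, optimised at B3LYP-D3(BJ)/def2-SVP; the two barriers have the same kind of zero: the reactant at its lowest located minimum; the numbers compared are electronic energies in the gas phase.

At B3LYP/def2-SVP one finds a barrier of 49.7 kcal/mol for the 4-(trifluoromethyl)phenyl member and of 50.4 kcal/mol for the dimethoxymethyl member: 0.7 kcal/mol apart, and so too close to call.

The barriers at B3LYP-D3(BJ)/def2-SVP are 47.5 kcal/mol for the 4-(trifluoromethyl)phenyl member and 48.6 kcal/mol for the dimethoxymethyl member: the 4-(trifluoromethyl)phenyl member has the lower barrier, by 1.1 kcal/mol.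

The change from B3LYP/def2-SVP to B3LYP-D3(BJ)/def2-SVP moves the 4-(trifluoromethyl)phenyl member's barrier by -2.2 kcal/mol and the dimethoxymethyl member's by -1.8 kcal/mol; taken as the dimethoxymethyl member's barrier less the 4-(trifluoromethyl)phenyl member's, the gap is +0.7 kcal/mol at B3LYP/def2-SVP and +1.1 kcal/mol at B3LYP-D3(BJ)/def2-SVP, a move of 0.4 kcal/mol.

Among 245 counted pairs that 186 reactions of the class form, the median size of a barrier's move is 2.0 kcal/mol, that of a gap's move 0.4 kcal/mol; 0.8 kcal/mol or less is the move of eight gaps in ten; among the 158 pairs with a called gap at B3LYP/def2-SVP the order is the same at B3LYP-D3(BJ)/def2-SVP for 145, the other way round for none and too close to call for 13; this pair is one of those counted.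

As for a further pair of this class, the gap at B3LYP/def2-SVP stands for the gap at B3LYP-D3(BJ)/def2-SVP, give or take 0.8 kcal/mol in eight cases of ten; a single barrier is another matter: its median move, 2.0 kcal/mol, is at least twice the gap's, 0.4 kcal/mol; these numbers are on the change of level alone, not on how true either level is.

This pair's gap moves by 0.4 kcal/mol, within the allowance of 0.8 kcal/mol; the order of the two is too close to call at B3LYP/def2-SVP and called at B3LYP-D3(BJ)/def2-SVP, with the 4-(trifluoromethyl)phenyl member the lower.

How often such an estimate holds was counted on some computed cases of the class; for further cases it may hold less often.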